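The five-membered ring of `Br[c:5]1[cH:8][cH:2]o[cH:6]1` holds an oxygen flanked by C2 and C6, with bromine on C5, the neighbour of C6, and a plain hydrogen on C8. In `[CH2:3]=[CH:4]C(=O)C(F)(F)F` the alkene C4-C3 carries on C4 a ketone group that bears a trifluoromethyl group, and C3 is an unsubstituted methylene end. On the way to `O=C([C@@H:4]1[CH2:3][C@H:6]2O[C@@H:2]1[CH:8]=[C:5]2Br)C(F)(F)F` two bonds form: C2-C4 forms and C6-C3 forms. C2-C8 drops to a single bond, C5-C6 drops to a single bond and C4-C3 drops to a single bond, whereas C8-C5 rises to a double bond. The reacting atoms form a ring of six atoms at the transition state, which is endo and has the ketone's carbonyl group s-cis to the C4-C3 double bond. The forecaster reasoned that the ketone with its trifluoromethyl group should make the methylene end strongly electrophilic, and that this would pair well with the termini of the five-membered ring. The forecaster thought that the ring itself would be a weak nucleophile, and that bromine would dampen it slightly by induction. The forecaster argued that the ring would give up its cyclic stabilisation for a bridged ether frame, so it expected a moderate climb and only a limited release of energy. Any figure for the climb needs a convention: barriers are counted from the separated molecules; unless something else is named they are given in electronic energy, in the gas phase, at ωB97M-V/def2-TZVP//B3LYP-D3(BJ)/def2-SVP. For this saddle point the calculation finds a barrier of 11.6 kcal/mol in electronic energy above the separated molecules at ωB97M-V/def2-TZVP//B3LYP-D3(BJ)/def2-SVP in the gas phase. On the height of the climb, the blind forecast of 15.0 kcal/mol for the barrier in electronic energy above the separated molecules at ωB97M-V/def2-TZVP//B3LYP-D3(BJ)/def2-SVP in the gas phase came out 3.4 kcal/mol too high. The balance of the two sides comes out as a -16.9 kcal/mol reaction energy in electronic energy between the separate, relaxed molecules of the two sides at ωB97M-V/def2-TZVP//B3LYP-D3(BJ)/def2-SVP in the gas phase. The blind forecast of -14.0 kcal/mol for the reaction energy in electronic energy between the separate, relaxed molecules of the two sides at ωB97M-V/def2-TZVP//B3LYP-D3(BJ)/def2-SVP in the gas phase came out 2.9 kcal/mol too high. The two partners also form a complex, a second starting point for the count, and from it the same saddle point shows a barrier of 16.7 kcal/mol in electronic energy above the complex of the two partners at ωB97M-V/def2-TZVP//B3LYP-D3(BJ)/def2-SVP in the gas phase. At the geometry's own level, counted from the complex of the two partners the barrier in electronic energy at B3LYP-D3(BJ)/def2-SVP in the gas phase is 7.6 kcal/mol higher than counted from the separated molecules. Keep basis-set superposition in mind: with a double-zeta basis, partners that sit close use each other's basis functions, so the complex and the saddle point both come out a few kcal/mol too low relative to the separated molecules. The remaining question is what other levels give on the same geometries: with the saddle point and the minima on both sides kept as optimised at B3LYP-D3(BJ)/def2-SVP, the barrier in electronic energy above the separated molecules in the gas phase comes to 5.8 kcal/mol at B3LYP-D3(BJ)/def2-SVP, 5.9 kcal/mol at PBE0-D3(BJ)/def2-TZVP, 9.7 kcal/mol at ωB97X-D/def2-SVP and 11.6 kcal/mol at ωB97M-V/def2-TZVP. Against the geometry's own level, in electronic energy in the gas phase, the change from B3LYP-D3(BJ)/def2-SVP to PBE0-D3(BJ)/def2-TZVP//B3LYP-D3(BJ)/def2-SVP moves the barrier, counted from the separated molecules, by 0.1 kcal/mol, which counts as about the same. For the range-separated functional in the same basis, in electronic energy in the gas phase, the change from B3LYP-D3(BJ)/def2-SVP to ωB97X-D/def2-SVP//B3LYP-D3(BJ)/def2-SVP raises the barrier, counted from the separated molecules, by 3.9 kcal/mol.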